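Draw the two starting materials and look at the atoms that have to react. The diene `C/[CH:9]=[CH:7]/[CH:5]=[CH2:2]` has two different ends: C2 is a bare methylene end, and C9 carries a methyl group. The imine `CCC/[CH:3]=[N:4]/C` is unsymmetrical too: C3 carries a propyl chain and one hydrogen, and N4 carries a methyl group.

Two bonds form, and a ring of six atoms closes with nitrogen in it. The molecules can line up in two senses. In the ortho sense C9 joins C3 and C2 joins N4: `C/[CH:9]=[CH:7]/[CH:5]=[CH2:2].CCC/[CH:3]=[N:4]/C>>CCC[C@@H:3]1[C@H:9](C)[CH:7]=[CH:5][CH2:2][N:4]1C`. In the meta sense C2 joins C3 and C9 joins N4: `C/[CH:9]=[CH:7]/[CH:5]=[CH2:2].CCC/[CH:3]=[N:4]/C>>CCC[C@@H:3]1[CH2:2][CH:5]=[CH:7][C@H:9](C)[N:4]1C`. In either sense C7-C5 rises to a double bond, and C2-C5, C7-C9 and C3-N4 drop to single bonds.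

Each sense comes in an endo and an exo form, with the propyl chain as the reference group. That makes four paths from the same two molecules: endo ortho, endo meta, exo meta and exo ortho. The two products of one sense differ in the drawn configuration at C3: `CCC[C@@H:3]1[C@H:9](C)[CH:7]=[CH:5][CH2:2][N:4]1C` and `CCC[C@H:3]1[C@H:9](C)[CH:7]=[CH:5][CH2:2][N:4]1C` on the ortho side, `CCC[C@@H:3]1[CH2:2][CH:5]=[CH:7][C@H:9](C)[N:4]1C` and `CCC[C@H:3]1[CH2:2][CH:5]=[CH:7][C@H:9](C)[N:4]1C` on the meta side. C3 and C9 are neighbours in the ortho rings; in the meta rings both are bonded to N4.

Working from the drawings alone, the forecaster reasoned that the meta paths would bring the bare C2 to C3 and would leave the propyl chain with no substituent to meet. The forecaster argued that the ortho paths would force the propyl chain and the methyl on C9 together on adjacent ring carbons. The forecaster judged that both meta paths should lie below both ortho paths. The forecaster thought that an alkyl chain would gain nothing from the endo arrangement, so exo should lie below endo in each pair. The forecaster expected that the barriers would run in the order exo meta, endo meta, exo ortho, endo ortho.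

Unless something else is named, an energy here is an electronic energy at ωB97M-V/def2-TZVP on geometries from B3LYP-D3(BJ)/def2-SVP in the gas phase and a barrier is counted from the separated molecules. The blind forecast that the barriers would rise in the order the exo meta path, the endo meta path, the exo ortho path and the endo ortho path does not hold: in rising order of the barrier in electronic energy above the separated molecules at ωB97M-V/def2-TZVP//B3LYP-D3(BJ)/def2-SVP in the gas phase: the exo meta path, 23.2 kcal/mol; the exo ortho path, 25.1 kcal/mol; the endo meta path, 26.2 kcal/mol; the endo ortho path, 27.7 kcal/mol.

Now to the transition states themselves, where the reacting atoms form a ring of six atoms on every path. By bond order is meant the Wiberg bond order in the IAO basis, at B3LYP-D3(BJ)/def2-SVP. Take the endo ortho structure first: the optimised geometry has 2.21 Å for C9-C3 and 2.04 Å for C2-N4 at the transition state of the endo ortho path, and the two forming bonds have made 41% of their change in bond order on average. Its exo partner shows 2.38 Å for C9-C3 and 1.94 Å for C2-N4 at the transition state of the exo ortho path, and the two forming bonds have made 39% of their change in bond order on average. Turning to the meta sense, the endo structure has 2.18 Å for C2-C3 and 2.07 Å for C9-N4 at the transition state of the endo meta path, and the two forming bonds have made 41% of their change in bond order on average. The exo meta structure has 2.30 Å for C2-C3 and 1.99 Å for C9-N4 at the transition state of the exo meta path, and the two forming bonds have made 40% of their change in bond order on average.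

Now set the two exo paths side by side, one from each sense. The exo meta path is favoured over the exo ortho path, of the paths computed, and the barrier in electronic energy above the separated molecules at ωB97M-V/def2-TZVP//B3LYP-D3(BJ)/def2-SVP in the gas phase of the exo ortho path lies 1.9 kcal/mol above that of the exo meta path. Inside the meta pair, the barrier in electronic energy above the separated molecules at ωB97M-V/def2-TZVP//B3LYP-D3(BJ)/def2-SVP in the gas phase of the exo meta path lies 3.0 kcal/mol below that of the endo meta path. Over all four paths the calculation shows a range of 4.5 kcal/mol between the lowest and the highest value of the barrier in electronic energy above the separated molecules at ωB97M-V/def2-TZVP//B3LYP-D3(BJ)/def2-SVP in the gas phase in the series.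

For the ring products themselves, in rising order of the reaction energy in electronic energy between the separate, relaxed molecules of the two sides at ωB97M-V/def2-TZVP//B3LYP-D3(BJ)/def2-SVP in the gas phase: the exo meta path, -31.6 kcal/mol; the endo meta path, -30.5 kcal/mol, and the exo ortho path, -30.2 kcal/mol, and the endo ortho path, -29.6 kcal/mol, about the same.

Back at the transition states, one further question is how evenly the two new bonds are made. In rising order of the synchronicity at the transition state: the exo ortho path, 0.78; the exo meta path, 0.86; the endo ortho path, 0.93, and the endo meta path, 0.98, about the same. The next question is where each structure stands along its own path. On the ortho side, the transition state of the endo ortho path is central, and the transition state of the exo ortho path is early. On the meta side, the transition state of the endo meta path is central, and the transition state of the exo meta path is central. Bond against bond, at the transition state of the endo meta path, C9-N4 and C2-C3 are about equally far along.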